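`CC(=O)[C:4]#[N+:7][N-:9]C.C[C:8](C=O)=[CH2:2]`

Two bonds have to be made, C4-C2 and N9-C8, and no bond has to break. C2-C8 drops to a single bond. C4-N7 is drawn triple on the left and double on the right.

The reaction as drawn is `CC(=O)[C:4]#[N+:7][N-:9]C.C[C:8](C=O)=[CH2:2]>>CC(=O)[C:4]1=[N:7][N:9](C)[C@@:8](C)(C=O)[CH2:2]1`. In `C[N-:9][N+:7]#[C:4]C(C)=O` a chain runs from the acetyl group through C4 and N7 to N9, which carries a methyl group. N7 bears the formal positive charge and N9 the formal negative charge. In `[CH2:2]=[C:8](C)C=O` C2 is a methylene end, and C8 carries a methyl group and a formyl group. Joining C4 to C2 and N9 to C8 closes the five-membered ring of `CC(=O)[C:4]1=[N:7][N:9](C)[C@@:8](C)(C=O)[CH2:2]1`, with C4, N7, N9, C8 and C2 in it. In that ring C2 stands between C4 and C8, and N7 stands between C4 and N9 and carries no group. C8 has four neighbours there: N9, C2, the methyl group and the formyl group. The acetyl group stays on C4 and the methyl group stays on N9.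

The step drawn here, read from left to right, is a 1,3-dipolar cycloaddition of a nitrile imine to an alkene.

Every number below needs its yardstick, and for the path as a whole, what follows is electronic energy at B3LYP-D3(BJ)/def2-SVP in the gas phase, with each barrier counted from the complex of the two partners, wherever nothing else is named. For the bonds, charges are IAO charges and bond orders are Wiberg bond orders in the IAO basis.

Where on the path does the transition state lie? The transition state lies at 21% of the stretch of the path in which the bonds change.

How far have the bonds come at that saddle point? Judged by how far the bond changes have come at the transition state, 16% on average (under 40% early, over 60% late), the transition state is early; the per cent of the stretch says where it lies on the way, which is another measure.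

How high is it? The calculation gives a barrier of 4.7 kcal/mol at B3LYP-D3(BJ)/def2-SVP in the gas phase, in electronic energy, above the complex of the two partners. Beside it stands a barrier of 7.6 kcal/mol at ωB97M-V/def2-TZVP//B3LYP-D3(BJ)/def2-SVP in the gas phase, in electronic energy, above the complex of the two partners.

The atom pairs to watch are C4 with C2 and N9 with C8. Once 21% of the stretch of the path in which the bonds change lies behind, the electronic energy at B3LYP-D3(BJ)/def2-SVP in the gas phase has come to 4.7 kcal/mol above the complex of the two partners; C4-C2 measures 2.30 Å (bond order 0.23), N9-C8 measures 2.64 Å (0.09).

Do C4-C2 and N9-C8 change together, or one after the other? Along the path C4-C2 changes before N9-C8. In the computed path, C4-C2 reaches half of its change at 37% of the stretch of the path in which the bonds change, and N9-C8 reaches half of its change at 66% of that stretch. For C4-C2 and N9-C8, along the path the bonds change in one stage.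

How do C4-C2 and N9-C8 stand between those two marks? Once 51% of the stretch of the path in which the bonds change lies behind, the electronic energy at B3LYP-D3(BJ)/def2-SVP in the gas phase has come to 7.8 kcal/mol below the complex of the two partners; C4-C2 measures 1.76 Å (bond order 0.77), N9-C8 measures 2.40 Å (0.34).

And what do the same two bonds look like at the close of the stretch, where C8 has nearly all its ring neighbours in place? Once 99% of that stretch lies behind, the energy has come to -44.1 kcal/mol; C4-C2 measures 1.52 Å (bond order 0.98), N9-C8 measures 1.66 Å (0.83).

From the point at 99% of that stretch the energy has 12.8 kcal/mol yet to fall to the minimum at the product end of the path. The calculation puts the whole step at a reaction energy of -56.9 kcal/mol at B3LYP-D3(BJ)/def2-SVP in the gas phase, in electronic energy, between the minima at the two ends of the path.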